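In `COC(=O)C[N:1]=[N+:9]=[N-:6].c1cc([C:5]#[CH:8])ccn1>>COC(=O)C[n:1]1[n:9][n:6][c:5](-c2ccncc2)[cH:8]1`, the groups at the reacting atoms can be read straight from the drawing. On the azide `COC(=O)C[N:1]=[N+:9]=[N-:6]`, N1 is the nitrogen that bears a substituent: a methylene group, which is bonded in turn to the carbonyl carbon of a methyl ester group. N9 is the central nitrogen of the azide, with a formal positive charge as drawn, and N6 is its terminal nitrogen, with a formal negative charge and no group on it. On the alkyne `[CH:8]#[C:5]c1ccncc1`, C8 is the terminal carbon and carries one hydrogen, while C5 carries a pyridine ring, joined through the ring carbon opposite the ring nitrogen. The ester group stands one carbon away from N1, and the pyridine ring stands directly on C5. The step drawn here, read from left to right, is a 1,3-dipolar cycloaddition of an azide to an alkyne. Two bonds form: N1-C8 joins the substituted end of the azide to the terminal carbon of the alkyne, and N6-C5 joins the unsubstituted end of the azide to the carbon that carries the pyridine ring. The drawing marks no bond as breaking. N1-N9 and N9-N6 are each drawn as a double bond in the azide and as a ring bond in the product. C8-C5 is drawn as a triple bond in the alkyne and as a ring bond in the product. The product `COC(=O)C[n:1]1[cH:8][c:5](-c2ccncc2)[n:6][n:9]1` holds one new five-membered ring, made of three nitrogens and two carbons. Round that ring, the atoms stand in the sequence N1, N9, N6, C5, C8. C8 lies between N1 and C5 and keeps its hydrogen, N1 keeps its methylene group, and C5 keeps its pyridine ring. The ester group and the pyridine ring take no part in the drawn bond changes: the carbonyl group, the methyl group and the ring nitrogen of the pyridine are drawn alike on both sides. Counted from the complex of the two partners, the energies are electronic, at B3LYP-D3(BJ)/def2-SVP in the gas phase; how far a bond has come is measured by the share made of its change in Wiberg bond order from end to end of the path. 20.4 kcal/mol up to the saddle point, -70.1 kcal/mol from end to end of the path. The saddle point has N1-C8 at 2.11 Å (bond order 0.31) and N6-C5 at 2.28 Å (bond order 0.25). On the mean the two forming bonds have come 22% of their way at the saddle point; the 204 steps of its class computed alike show a median of 22%, eight of ten between 21% and 24%: this step lies at that median. Cut in two at their median reaction energy, -66.6 kcal/mol, these steps stand so: the more downhill half has its saddle points at a median of 21%, the other half at 22%: within a point of each other: in this class the two halves do not part; this step is of the more downhill half. Beside two other classes computed alike, from the most downhill on, each with its median reaction energy and the median of how far the bonds have come at its saddle points: this step's own class, 204 steps: -66.6 kcal/mol, 22%; 235 steps of the kind a transfer of two hydrogens from an amine borane to a carbonyl group: -17.5 kcal/mol, 38%; 35 steps of the kind a 1,3-dipolar cycloaddition of a nitrone to a carbonyl group: -6.6 kcal/mol, 47%. Within 2 points of the median of this step's class: there lie eight of ten or more of its steps, and so much a next step of the class has to allow for.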